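In `COC(=O)C[C:3]#[N+:4][S-:5].C[C:9]#[C:2]C=O>>COC(=O)C[c:3]1[n:4][s:5][c:9](C)[c:2]1C=O`, the groups on and next to the reacting atoms can be read off directly. C3 bears a methylene carbon, and that methylene carbon bears a methyl ester group, which places the ester carbonyl one atom away from C3. N4 has C3 and S5 as its neighbours and carries a formal positive charge. S5 is the end of the chain and carries a formal negative charge. In the other molecule, `C[C:9]#[C:2]C=O`, the two alkyne carbons bear different groups: C9 bears a methyl group, and C2 bears a formyl group, whose carbonyl carbon is bonded directly to C2. The step drawn here, read from left to right, is a 1,3-dipolar cycloaddition of a nitrile sulfide to an alkyne. The chain C3, N4, S5 of `COC(=O)C[C:3]#[N+:4][S-:5]` offers its two ends, C3 and S5, and the alkyne offers C2 and C9. Two bonds form. C3-C2 joins the carbon with the ester side chain to the carbon with the formyl group, and S5-C9 joins the sulfur to the carbon with the methyl group. C3-N4 and C2-C9 are triple bonds on the left and ring bonds on the right. Every atom of both molecules stands in the product. The product `COC(=O)Cc1nsc(C)c1C=O` has a new five-membered ring built of three carbons, one nitrogen and one sulfur, and it is drawn neutral; the ester side chain, the methyl group and the formyl group stand on its three carbons. The geometries come from B3LYP-D3(BJ)/def2-SVP; the barriers, electronic energies in the gas phase, count from the complex of the two partners. From the separated molecules this step's barrier at B3LYP-D3(BJ)/def2-SVP reads 0.0 kcal/mol; they first bind to a complex 13.0 kcal/mol below them, and from that complex the barriers here are counted. One caution: in a basis of this size each partner borrows the other's basis functions once the two are close, which lowers the complex and the transition state by a few kcal/mol against the separated molecules (basis-set superposition). 13.0 kcal/mol at B3LYP-D3(BJ)/def2-SVP, 13.1 kcal/mol at B3LYP-D3(BJ)/def2-TZVP: this step's barrier moves by +0.1 kcal/mol between the two. Eight of ten of the 363 steps of its class computed alike show a move between -0.4 kcal/mol and +1.0 kcal/mol, with a median of +0.5 kcal/mol: this step lies inside that span. The class's median move, +0.5 kcal/mol, is small: what counts on a next step of this class computed alike is the allowance: the barrier at B3LYP-D3(BJ)/def2-SVP with the median added came within 0.9 kcal/mol of the barrier at B3LYP-D3(BJ)/def2-TZVP in eight of ten or more of these steps. On this step itself 13.0 kcal/mol with the median added gives 13.5 kcal/mol, 0.4 kcal/mol from the 13.1 kcal/mol at B3LYP-D3(BJ)/def2-TZVP: within that allowance; taken as it is, the barrier at B3LYP-D3(BJ)/def2-SVP misses that at B3LYP-D3(BJ)/def2-TZVP by 0.1 kcal/mol; this step is itself among the 363 steps counted.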